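Look at what is drawn before anything else. The propyl member is `CCC[C:5](=O)[O:4]/[CH:9]=[CH:1]\[CH:2]=[N:6]\C`, and the (trimethylsilyl)methyl member is `C[Si](C)(C)C[C:5](=O)[O:4]/[CH:9]=[CH:1]\[CH:2]=[N:6]\C`. In both you find C5 as the carbonyl carbon of an ester group, joined through O4 to C9. From C9 a chain runs over C1 to C2, and C2 carries a double bond to N6, which bears a methyl group.

What happens to these atoms? Here is the step for the propyl member: `CCC[C:5](=O)[O:4]/[CH:9]=[CH:1]\[CH:2]=[N:6]\C>>CCC[C:5](=O)[N:6](C)/[CH:2]=[CH:1]\[CH:9]=[O:4]`. N6-C5 forms and O4-C5 breaks. Along the chain, N6-C2 drops to a single bond, C2-C1 rises to a double bond, C1-C9 drops to a single bond and C9-O4 rises to a double bond.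

So what has been changed? Only the group on C5, and you have just seen that C5 is an atom that trades one bond for another.

What would you expect from the structures alone? The forecaster reasoned that the reacting atoms would be essentially identical in both members. It reasoned that any difference would have to come from electronic donation through the alpha carbon. The forecaster argued that the carbon-silicon bond would push electron density toward C5 and its oxygen. That push should leave C5 somewhat less electrophilic for the attack by N6. The forecaster expected the propyl member to have the lower barrier and guessed a figure for the gap.

Energies are given in electronic energy at ωB97M-V/def2-TZVP//B3LYP-D3(BJ)/def2-SVP in the gas phase, unless something else is named, and a barrier is counted from the reactant at its lowest located minimum. The blind forecast that the propyl member would have the lower barrier holds: the barrier in electronic energy above the reactant at its lowest located minimum at ωB97M-V/def2-TZVP//B3LYP-D3(BJ)/def2-SVP in the gas phase for the propyl member, 15.3 kcal/mol, is lower than that for the (trimethylsilyl)methyl member, 16.7 kcal/mol. In the calculation, the barrier in electronic energy above the reactant at its lowest located minimum at ωB97M-V/def2-TZVP//B3LYP-D3(BJ)/def2-SVP in the gas phase of the propyl member lies 1.4 kcal/mol below that of the (trimethylsilyl)methyl member. On the size of that difference, the blind forecast of 1.3 kcal/mol for the gap by which the propyl member would lie below the other, both barriers taken in electronic energy above the reactant at its lowest located minimum at ωB97M-V/def2-TZVP//B3LYP-D3(BJ)/def2-SVP in the gas phase, came out 0.1 kcal/mol too small, which counts as a hit.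

What do the two transition states look like? By bond order is meant the Wiberg bond order in the IAO basis, at B3LYP-D3(BJ)/def2-SVP. Go to the atom that carries the change, C5: the two members are about the same in the N6-C5 distance, the O4-C5 distance, the share of its change in bond order that N6-C5 has made and the share of its change in bond order that O4-C5 has made, all at the transition state. Where on the path does the saddle point lie? The transition state is early in both members. And where does the step end? The reaction energy in electronic energy between the separate, relaxed molecules of the two sides at ωB97M-V/def2-TZVP//B3LYP-D3(BJ)/def2-SVP in the gas phase for the (trimethylsilyl)methyl member, -3.3 kcal/mol, and that for the propyl member, -4.2 kcal/mol, are about the same. One last look at the barriers: the barrier in electronic energy above the reactant at its lowest located minimum at B3LYP-D3(BJ)/def2-SVP in the gas phase for the (trimethylsilyl)methyl member, 13.7 kcal/mol, and that for the propyl member, 12.8 kcal/mol, are about the same.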